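A: Here is the step. `CC(C)(N)C(=O)Nc1nc([C:3](C)=[O:6])c(-c2cncc([NH2:5])c2)s1.[IrH+:4]1<-2<-3<-4<-5(<-[cH]6[cH]5[cH]2[cH-]4[cH]36)<-[NH:7](C)CC[O:1]1>>CC(C)(N)C(=O)Nc1nc([C@@H:3](C)[OH:6])c(-c2cncc([NH2:5])c2)s1.[Ir+:4]<-1<-2<-3<-45(<-[cH-]6[cH]4[cH]3[cH]1[cH]62)[O:1]CC[N:7]5C`. Start at the far end: a carbon with methyl groups and an amino group, then an amide whose nitrogen sits on a thiazole ring.

B: That ring carries an acetyl group, with C3-O6 as its carbonyl, and a pyridine ring whose amino group bears H5.

A: Across the dot lies the metal. N7 carries H7 and a methyl group, an ethane chain leads from N7 to O1, and H4 sits on the metal. In the starting complex Ir4 holds cyclopentadienyl and an amino alkoxide.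

B: The change drawn is a transfer of two hydrogens, one from iridium and one from nitrogen, to a carbonyl group.

A: As drawn, C3-H4 and O6-H7 form while Ir4-H4 and N7-H7 break.

B: The source of both energies and geometries is a neural network potential, OrbMol v2.

A: What charge does the complex carry?

B: The charges drawn on the metal and on its ring cancel, and the complex is neutral.

A: Do the drawn molecules stay apart?

B: The two molecules lie together as a single complex at the start and at the end.

A: How do the partners sit against each other?

B: The aromatic ring on C3 points away from the ring ligand of Ir4, and the opposite arrangement was not computed.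

A: Does H5 reach O1 at any point?

B: Before the step the distance H5···O1 is 1.9 Å, at the saddle point 4.6 Å, after the step 4.1 Å.

A: How far has each hydrogen travelled along the path?

B: At the transition state the hydride lies nearer to carbon than to the metal but still bridges both, and the proton is on the move. Ir4-H4 is 1.58 Å before the step and 1.85 Å in the transition state. C3-H4 is 1.22 Å in the transition state and 1.10 Å after the step. The angle Ir4-H4-C3 measures 150° in the transition structure.

A: And the hydrogen from nitrogen?

B: N7-H7 is 1.02 Å before the step and 1.25 Å at the transition state. After the step O6-H7 comes to 0.97 Å. No length is given for O6-H7 at the saddle, where the method is less sure.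

A: What happens to the carbonyl?

B: O6-C3 passes from 1.22 Å before the step to 1.33 Å in the transition state and to 1.41 Å after the step.

A: And the chain on the metal?

B: Ir4-N7 passes from 2.14 Å through 2.07 Å at the saddle to 1.91 Å, and Ir4-O1 stands at 2.00 Å at the saddle point, against 2.07 Å before the step and 1.98 Å after the step.

A: Now the energies. What stands behind them?

B: OrbMol v2 aims to copy ωB97M-V/def2-TZVPD, and a small network taught at this level on similar steps corrected its electronic energies.

A: What do they leave out?

B: Electronic energies contain no zero-point energy, while a hydrogen moves in this step.

A: How tall is the barrier?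

B: Values are gas-phase electronic energy, counted from the first minimum. The path crosses a saddle point 32.0 kcal/mol above the start. A single conformer and arrangement of the partners was followed, and a lower one is not ruled out.

A: Where does the path finish?

B: The step ends 8.1 kcal/mol above its start, and that leaves an activation barrier of 23.9 kcal/mol for the way back.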